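`Cc1cccc(Cl)[c:1]1[NH:4][C:2](=[O:6])[CH2:7][N:3]1CCC(c2ccccn2)CC1`

Start at the pyridine ring and walk along the drawing. The ring carbon beside its nitrogen carries the piperidine ring, joined at the position opposite N3. From N3 the chain runs through the methylene C7 to the carbonyl carbon C2, which bears O6 and is bonded to N4. N4 carries H4 and the aryl carbon C1, and the ring carbons flanking C1 carry chlorine and methyl. The moving part is C2-N4. The motion is a turn around the carbon-nitrogen bond of an N-aryl amide. Start and end are drawn alike, and every figure below comes from one source. Behind both geometries and energies stands a neural network potential, OrbMol v2.

A blind forecast came first; the forecaster saw the drawing, the type of step and a note on the start, and no number. It took the start, with C1 beside O6, for the usual trans secondary amide, with H4 pointing toward C7 and able to reach back to N3 in a hydrogen-bonded contact. That contact, the forecaster reasoned, deepened the starting minimum and was strained or lost on rotation, which raised the barrier. The chlorine and methyl groups, it judged, held the aryl ring roughly perpendicular to the amide plane, so the ring competed only weakly for the nitrogen lone pair and the barrier belonged nearer that of an alkyl amide than a flat anilide. The electron-poor aryl and the relief of crowding as the ring left the plane each took a little off, while the amine-bearing methylene helped the carbonyl keep its double-bond character. It began from the barrier of an ordinary gas-phase secondary amide, added the lost contact and subtracted the aryl effects to commit to one figure. At the saddle it pictured N4 pyramidalizing and its lone pair leaving the pi system of the carbonyl, with C2-N4 stretching toward a single bond.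

The zero is the starting form, with gas-phase electronic energy. The search found a saddle point 15.5 kcal/mol above the start. The path was traced from one initial conformer. For the barrier the guess stood at 19.0 kcal/mol, 3.5 kcal/mol too high. End minus start comes to -0.7 kcal/mol, and the two count as level. OrbMol v2 mimics ωB97M-V in def2-TZVPD.

Which atoms trade places across the moving bond? In the first minimum C1 stands on the side of O6, and in the second minimum H4 does. The dihedral angle O6-C2-N4-H4 passes from about -165° in the first minimum to 54° in the transition structure and to about -15° in the second minimum. The dihedral angle O6-C2-N4-C1 reads -73° at the saddle point, against about -10° in the first minimum and about -175° in the second minimum. At the saddle point C1 and H4 straddle the carbonyl plane and lean toward O6.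

What happens to the amide core on the way? C2-N4 is 1.38 Å in the first minimum, 1.46 Å at the saddle point and 1.37 Å in the second minimum. On the axis at the saddle point the forecaster offered 1.44 Å, which is 0.02 Å too short. The angle sum at N4 reads about 340° at the transition state, against 354° in the first minimum and 357° in the second minimum. C2-O6 is 1.21 Å in the first minimum, 1.20 Å at the saddle point and 1.21 Å in the second minimum.

Which other bonds take part? A turn about C1-N4 comes with the motion, and the group joined through C2-C7 turns as well. The torsion angle N4-C2-C7-N3 runs from about 180° through -169° at the saddle to about -70°. N3 thus starts anti to N4, out of reach of H4, so the guess of a hydrogen-bonded contact does not hold for this starting conformer. In the first minimum C2-C7 is 1.53 Å, at the transition state 1.51 Å, in the second minimum 1.52 Å. Only one of the two ways over the top was computed.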